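`C[N-:1][N+:4]#[C:8]c1ccc(F)cc1.N#C[C:2]#[C:7]C#N`

Two bonds have to be made, C8-C2 and N1-C7, and no atom leaves either partner. The step as drawn is `C[N-:1][N+:4]#[C:8]c1ccc(F)cc1.N#C[C:2]#[C:7]C#N>>C[n:1]1[n:4][c:8](-c2ccc(F)cc2)[c:2](C#N)[c:7]1C#N`. The step drawn here, read from left to right, is a 1,3-dipolar cycloaddition of a nitrile imine to an alkyne.

The nitrile imine `C[N-:1][N+:4]#[C:8]c1ccc(F)cc1` offers a chain of three reacting atoms. N1 carries a methyl group and a formal negative charge. N4 is joined to N1, carries a formal positive charge and is triple-bonded to C8. C8 bears a fluorophenyl ring, with the fluorine para to C8. The alkyne `N#C[C:2]#[C:7]C#N` has C2 triple-bonded to C7, and each of these two carbons bears a cyano group. The two ends of the chain, N1 and C8, take up the new bonds: C8 bonds to C2, and N1 bonds to C7.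

The product `C[n:1]1[n:4][c:8](-c2ccc(F)cc2)[c:2](C#N)[c:7]1C#N` holds a five-membered ring. That ring runs through N1, N4, C8, C2 and C7, with the methyl group on N1, the fluorophenyl ring on C8 and a cyano group on each of C2 and C7. C8-N4 and C2-C7, drawn as triple bonds on the left, are ring bonds on the right.

Two conventions apply from here on. Unless something else is named, an energy here is an electronic energy at B3LYP-D3(BJ)/def2-SVP in the gas phase and a barrier is counted from the complex of the two partners. Bond orders are Wiberg bond orders in the IAO basis and charges are IAO charges.

The atoms to watch are the two pairs that must join, C8 with C2 and N1 with C7. 2% of the way along the stretch of the path in which the bonds change, the electronic energy at B3LYP-D3(BJ)/def2-SVP in the gas phase lies 2.2 kcal/mol above the complex of the two partners; C8-C2 measures 2.64 Å (bond order 0.09), N1-C7 measures 2.52 Å (0.10).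

Where does the transition state lie? The transition state comes at 21% of the stretch of the path in which the bonds change. Judged by how far the bond changes have come at the transition state, 13% on average (under 40% early, over 60% late), the transition state is early; the per cent of the stretch says where it lies on the way, which is another measure.

How high does that point stand? In the calculation the transition state has a barrier that comes to 3.3 kcal/mol above the complex of the two partners, in electronic energy at B3LYP-D3(BJ)/def2-SVP in the gas phase. Beside it stands a barrier that comes to 3.2 kcal/mol above the complex of the two partners, in electronic energy at ωB97M-V/def2-TZVP//B3LYP-D3(BJ)/def2-SVP in the gas phase.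

Do C8-C2 and N1-C7 change together, or one after the other? Along the path C8-C2 and N1-C7 change together. Along the path the bonds change in one stage.

Is either bond further along at the transition state? N1-C7 and C8-C2 are about equally far along at the transition state.

By which point of the stretch has each bond made half of its change? C8-C2 has made half of its change by 57% of the stretch of the path in which the bonds change. N1-C7 has made half of its change by 58% of that stretch.

C8-C2 and N1-C7 are the bonds to read once again. 98% of the way along the stretch of the path in which the bonds change, the electronic energy at B3LYP-D3(BJ)/def2-SVP in the gas phase lies 76.8 kcal/mol below the complex of the two partners; C8-C2 measures 1.52 Å (bond order 1.18), N1-C7 measures 1.43 Å (1.17).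

The point at 98% of that stretch is not the path's end: its energy stands 27.0 kcal/mol above the minimum at the product end of the path. The calculation gives a -103.8 kcal/mol reaction energy between the minima at the two ends of the path, in electronic energy at B3LYP-D3(BJ)/def2-SVP in the gas phase.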